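Which bonds change in the step `CC[C:5]([CH:8]=[CH2:1])=[CH2:6].N#C/[CH:2]=[CH:7]/Cl>>CC[C:5]1=[CH:8][CH2:1][C@H:7](Cl)[C@@H:2](C#N)[CH2:6]1`, between which atoms, and what does each reacting atom bear?

The ring of atoms in which the bonds change has six members at the saddle point, C1, C8, C5, C6, C2 and C7, and it is endo, with the cyano group as the reference group. As drawn, from left to right, this step is a Diels-Alder reaction.

The diene is `[CH2:1]=[CH:8][C:5](=[CH2:6])CC`: C1 and C6 are its two methylene ends, C8 bears one hydrogen, and C5 bears an ethyl group. The dienophile is `N#C/[CH:2]=[CH:7]/Cl`, a trans alkene in which C2 bears the cyano group and C7 bears chlorine, each with one hydrogen. Two bonds form: C1-C7 joins one methylene end to the chlorine-bearing carbon, and C6-C2 joins the other methylene end to the cyano-bearing carbon. C1-C8, C5-C6 and C7-C2 each drop to a single bond, and C8-C5 rises to a double bond. In the product `CC[C:5]1=[CH:8][CH2:1][C@H:7](Cl)[C@@H:2](C#N)[CH2:6]1` a six-membered carbon ring is new; C7 and C2 are now stereocentres, and C1 and C6 are ring methylene groups.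

In this class two molecules meet at the saddle point; level, geometries and harmonic frequencies: B3LYP-D3(BJ)/def2-SVP, gas phase; both barriers count from the separated molecules. A barrier with zero-point energy is the electronic barrier plus the change in the energy that vibrations retain at absolute zero. This step has an electronic barrier of 12.9 kcal/mol; with zero-point energy it stands at 14.3 kcal/mol: a correction of +1.4 kcal/mol. +1.7 kcal/mol is the median correction over 3,922 of the class's steps, and +1.3 kcal/mol to +2.1 kcal/mol holds four in five of them; the step told here lies inside that range. The rule to carry over: electronic barrier plus 1.7 kcal/mol gives the barrier with zero-point energy, within 0.4 kcal/mol for at least four in five counted steps. Here: 14.6 kcal/mol by the sum, 14.3 kcal/mol by the calculation: 0.3 kcal/mol apart, inside the margin.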